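Which bonds have to be made and which given up across `C[C:6](C)=[C:7]=O.C[Si](C)(C)[C:9]#[CH:4]>>C[Si](C)(C)[C:9]1=[CH:4][C:7](=O)[C:6]1(C)C`?

The step drawn here, read from left to right, is a [2+2] cycloaddition of a ketene with an alkyne to a cyclobutenone.

C6-C9 and C7-C4 are the two bonds that form. No bond on the left breaks outright: C6-C7 drops to a single bond, and C4-C9, a triple bond in the alkyne, stands as a double bond in the product.

What are the two molecules on the left? `C[C:6](C)=[C:7]=O` is dimethylketene, a chain of C6, C7 and oxygen held by two consecutive double bonds. `[CH:4]#[C:9][Si](C)(C)C` is trimethylsilylacetylene, a terminal alkyne whose triple bond runs from C9 to C4.

What sits at the four reacting atoms? C6 carries two methyl groups, and C7 carries its oxygen. C9 carries the trimethylsilyl group, and C4 carries a hydrogen. The carbon with the two methyl groups bonds to the carbon with the silyl group, and the carbon with the oxygen bonds to the carbon with the hydrogen.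

And the one molecule on the right? `CC1(C)C(=O)C=C1[Si](C)(C)C` is a cyclobutenone: one four-membered ring of carbon atoms, with a ketone group and a ring double bond.

In this class two molecules become one; the geometries, the harmonic frequencies and the energies all come from one level, B3LYP-D3(BJ)/def2-SVP in the gas phase; each reaction energy is the difference between the separate, relaxed molecules of the two sides: what the product side has, less what the reactant side has.

The correction of this step is +3.7 kcal/mol: its reaction energy is -39.9 kcal/mol in electronic energy and -36.2 kcal/mol with zero-point energy.

The correction is a change in zero-point energy, the energy that every vibration keeps even at absolute zero: where two molecules join, part of their translation and rotation turns into new vibrations, which add to the product side's zero-point energy.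

Across all classes, over 22,029 computed steps in which two molecules become one (none larger than 28 non-hydrogen atoms), the correction has a median of +4.5 kcal/mol, and four in five lie between +3.4 kcal/mol and +5.6 kcal/mol; without a class to go by, the estimate is the electronic reaction energy plus 4.5 kcal/mol, give or take 1.1 kcal/mol. That count is mostly of cycloadditions, though, and a whole class of any kind can lie outside its margin.

+4.0 kcal/mol is the median correction of 76 counted steps of this one class; four in five of them lie from +3.5 kcal/mol to +5.2 kcal/mol; this step lies inside that range.

To estimate the reaction energy with zero-point energy of a further step of this class, add 4.0 kcal/mol to its electronic reaction energy and allow 1.2 kcal/mol, that range's farthest reach from its median; the two margins come from how far the corrections scatter; the error of the level itself is in neither.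

For this step the count of molecules alone leads to -35.4 kcal/mol, the calculation to -36.2 kcal/mol: a gap of 0.8 kcal/mol, inside the count's margin of 1.1 kcal/mol.

The class's rule on this step: -39.9 kcal/mol plus 4.0 kcal/mol gives -35.9 kcal/mol, 0.3 kcal/mol from the computed -36.2 kcal/mol, inside the class's margin of 1.2 kcal/mol; on this step the class's rule is the closer of the two.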